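`C[Si](C)(C)C[C:5]1=[CH:1][C:4](=O)[C@@H:7]1C>>C[Si](C)(C)C/[C:5](=[CH:7]/C)[CH:1]=[C:4]=O`

`C[C@@H:7]1[C:4](=O)[CH:1]=[C:5]1c1c(F)c(F)c(F)c(F)c1F>>C/[CH:7]=[C:5](/c1c(F)c(F)c(F)c(F)c1F)[CH:1]=[C:4]=O`

As drawn, from left to right, either reaction is an electrocyclic ring opening of a cyclobutenone to a vinylketene.

The single change between the two structures is the group on C5, which gives each member its name. In the (trimethylsilyl)methyl member, a methylene carbon links C5 to a silicon atom bearing three methyl groups. In the pentafluorophenyl member, C5 is bonded directly to one carbon of a six-membered ring whose other five carbons each bear a fluorine atom. The rest of the reactant is common to both members. Each reactant has a four-membered carbon ring: C4 is the carbonyl carbon, C1 bears one hydrogen and is double-bonded to C5, and C7 bears a hydrogen and a methyl group and links C5 to C4.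

In both reactions the C4-C7 bond breaks and the ring opens. C1-C5 drops to a single bond, C5-C7 rises to a double bond, and C4-C1 rises to a double bond. The varied group stands next to the breaking bond: C5 is directly bonded to C7, one of its two ends, and is the atom shared by C1-C5 and C5-C7.

Each product is an open-chain vinylketene. Its ketene unit runs from C1 through C4 to the oxygen, and C5 carries the varied group, links to C1 and is double-bonded to C7, which retains its methyl group.

The kind of energy and the medium stay the same throughout: electronic energy, in the gas phase; the zero of both barriers is the reactant at its lowest located minimum; one set of geometries, from B3LYP-D3(BJ)/def2-SVP, serves both levels; a gap is called only where it is larger than 1.0 kcal/mol.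

The (trimethylsilyl)methyl member's barrier stands at 30.9 kcal/mol and the pentafluorophenyl member's at 32.8 kcal/mol at M06-2X/def2-TZVP; the (trimethylsilyl)methyl member's is the lower by 1.9 kcal/mol.

At ωB97M-V/def2-TZVP the barrier is 31.9 kcal/mol for the (trimethylsilyl)methyl member and 33.7 kcal/mol for the pentafluorophenyl member; the gap is 1.8 kcal/mol, and the lower barrier is the (trimethylsilyl)methyl member's.

Between M06-2X/def2-TZVP and ωB97M-V/def2-TZVP the two barriers move by +1.0 kcal/mol (the (trimethylsilyl)methyl member) and +0.9 kcal/mol (the pentafluorophenyl member): the gap (the pentafluorophenyl member's barrier less the (trimethylsilyl)methyl member's) goes from +1.9 kcal/mol to +1.8 kcal/mol and so moves by 0.1 kcal/mol.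

With 350 pairs of 307 reactions of this class counted, the same change of level moves a barrier by 0.8 kcal/mol in the median and a pair's gap by 0.2 kcal/mol, sizes without sign; eight of ten gaps move by 0.4 kcal/mol or less; where the gap is called at M06-2X/def2-TZVP, in 223 pairs, the order holds at ωB97M-V/def2-TZVP in 205, turns in none and is too close to call in 18; this pair is one of those counted.

Should a further pair of this class come up, the gap at ωB97M-V/def2-TZVP is usually found within 0.4 kcal/mol of the gap at M06-2X/def2-TZVP; a single barrier is another matter: its median move, 0.8 kcal/mol, is at least twice the gap's, 0.2 kcal/mol; what is counted is what the change of level does to a pair's gap, not the error of either level.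

Worked on this pair: a move of 0.1 kcal/mol, within the allowance of 0.4 kcal/mol; and the order stands: the lower barrier is the (trimethylsilyl)methyl member's at M06-2X/def2-TZVP and at ωB97M-V/def2-TZVP.

How often such an estimate holds was counted on some computed cases of the class; for further cases it may hold less often.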